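`C[CH:6]=[N+:8]=[N-:5].CCO[C:3]#[CH:9]>>CCO[C:3]1=[CH:9][N:5]=[N:8][C@@H:6]1C`

`C[CH:6]=[N+:8]=[N-:5].CC(C)[C:3]#[CH:9]>>CC(C)[C:3]1=[CH:9][N:5]=[N:8][C@H:6]1C`

As drawn, from left to right, either reaction is a 1,3-dipolar cycloaddition of a diazo compound to an alkyne.

Both reactions start from the same diazo compound, diazoethane, whose chain C6, N8, N5 carries a formal positive charge on N8 and a formal negative charge on N5, with a methyl group and a hydrogen on C6. Its partner in each is a terminal alkyne, with a hydrogen on C9 at the end of the C3-C9 triple bond. Two bonds form, C6-C3 and N5-C9, and no bond breaks. C3-C9 drops to a double bond and C6-N8 drops to a single bond. The one group that differs stands on C3, an atom that takes up a new bond: the ethoxy member has an ethoxy group there, joined through oxygen, and the isopropyl member has an isopropyl group, joined through its central carbon. Each product is a five-membered ring of C3, C9, N5, N8 and C6, with N5 and N8 joined by a double bond and with the methyl group and a hydrogen on the ring carbon C6.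

The geometries come from B3LYP-D3(BJ)/def2-SVP for both kinds of energy, the harmonic frequencies from the same level; no lower barrier is named where the two lie within 1.0 kcal/mol; the barriers are told at B3LYP-D3(BJ)/def2-SVP, in the gas phase, all of them; for either member a barrier is the height above the separated molecules; for the free energies every molecule counts as an ideal gas at 1 atm and 298.15 K; the free energy, unlike the electronic energy, counts that two separate molecules give up free motion to reach one saddle point. The barriers in electronic energy are 9.6 kcal/mol for the ethoxy member and 13.2 kcal/mol for the isopropyl member: the ethoxy member has the lower one, by 3.6 kcal/mol. For the ethoxy member the barrier in free energy is 23.1 kcal/mol, for the isopropyl member it is 26.9 kcal/mol: the ethoxy member has the lower one, by 3.8 kcal/mol. The barriers move by +13.5 kcal/mol for the ethoxy member and by +13.7 kcal/mol for the isopropyl member between electronic energy and free energy; the gap between the two, counted as the isopropyl member's barrier less the ethoxy member's, changes from +3.6 kcal/mol to +3.8 kcal/mol, by 0.2 kcal/mol. With 327 pairs of 313 reactions of this class counted, a gap moves by 0.6 kcal/mol in the median where a barrier moves by 12.8 kcal/mol (sizes alone), and by 1.1 kcal/mol or less in eight pairs of ten; the order that is called in electronic energy, in 226 pairs, stands in free energy in 196, is turned round in none and is too close to call in 30; this pair is one of those counted. With a further pair of the class in view, the gap in free energy is usually found within 1.1 kcal/mol of the gap in electronic energy; the barriers themselves move at least twice as far: 12.8 kcal/mol in the median against 0.6 kcal/mol; these numbers leave aside how near the harmonic treatment comes to the truth. Here the gap moves by 0.2 kcal/mol and so lies within the 1.1 kcal/mol that eight of ten keep; the pair's order holds: the ethoxy member has the lower barrier in electronic energy and in free energy.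

How often such an estimate holds was counted on some computed cases of the class; for further cases it may hold less often.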